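`C=CC[N+:9](=[CH2:7])[O-:2].CCC[CH:4]=[CH2:6]`

Take nothing on trust that the drawing cannot show, and read the drawing first. N9 carries three things: an allyl group, the oxygen O2, and the methylene carbon C7, joined to it by a double bond. N9 bears a formal positive charge and O2 a formal negative one. C7 holds two hydrogens and no other group. On the alkene, the double bond joins C4 and C6; C4 carries a propyl group and one hydrogen, and C6 is a bare methylene end. The allyl group on N9 holds a double bond of its own, and the drawing leaves that one untouched. The reaction as drawn is `C=CC[N+:9](=[CH2:7])[O-:2].CCC[CH:4]=[CH2:6]>>C=CC[N:9]1[CH2:7][C@H:4](CCC)[CH2:6][O:2]1`. The step drawn here, read from left to right, is a 1,3-dipolar cycloaddition of a nitrone to an alkene.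

Now read the right-hand side atom by atom. C7 is bonded to C4 and O2 to C6, so two bonds form: C7-C4 and O2-C6. N9, C7, C4, C6 and O2 make up a ring of five atoms in the drawn product. C7-N9 drops to a single bond, and C4-C6 drops to a single bond. The formal charges on N9 and O2 are gone. The propyl group stays on C4, which stands next to C7 in the ring, and C6 stands between C4 and O2. The transition state followed in the calculation is the endo one, with the propyl group as the reference group.

A drawing gives neither distances nor energies; those come from the calculation. What follows is electronic energy at B3LYP-D3(BJ)/def2-SVP in the gas phase, with each barrier counted from the complex of the two partners, wherever nothing else is named. Charges are IAO charges and bond orders are Wiberg bond orders in the IAO basis.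

Where, then, does the transition state lie? The transition state is reached at 48% of the stretch of the path in which the bonds change. What do the atoms C7, C4, O2 and C6 show at that place? 48% of the way along the stretch of the path in which the bonds change, the electronic energy at B3LYP-D3(BJ)/def2-SVP in the gas phase lies 13.2 kcal/mol above the complex of the two partners; C7-C4 measures 2.14 Å (bond order 0.41), O2-C6 measures 2.15 Å (0.35). How high is the barrier by each of the two methods? The calculation gives a barrier that comes to 13.2 kcal/mol above the complex of the two partners, in electronic energy at B3LYP-D3(BJ)/def2-SVP in the gas phase. Beside it stands a barrier that comes to 17.0 kcal/mol above the complex of the two partners, in electronic energy at ωB97M-V/def2-TZVP//B3LYP-D3(BJ)/def2-SVP in the gas phase. The path runs in one stage. Is the transition state early or late by the bond orders? Early or late is judged here by the bond orders: on average the two forming bonds have come 39% of their way at the transition state (early under 40%, late over 60%), which makes it early; the place on the way, in per cent of the stretch, is a second measure. And C7-C4 and O2-C6 past the saddle point, what do they show? 76% of the way along the stretch of the path in which the bonds change, the electronic energy at B3LYP-D3(BJ)/def2-SVP in the gas phase lies 1.7 kcal/mol above the complex of the two partners; C7-C4 measures 1.80 Å (bond order 0.80), O2-C6 measures 1.88 Å (0.68). The path goes on beyond the point at 76% of that stretch: the energy there is still 27.5 kcal/mol above the minimum at the product end of the path. For the whole step the calculation finds a reaction energy that comes to -25.8 kcal/mol between the minima at the two ends of the path, in electronic energy at B3LYP-D3(BJ)/def2-SVP in the gas phase.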